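When an allylic group moves from oxygen to sulfur, which bond has travelled further at the saddle point, the one being made or the one being lost? The step in question is `CS[C:5](=[S:9])[O:8][CH2:2]/[CH:1]=[CH:4]/c1ccc([N+](=O)[O-])cc1>>CS[C:5]([S:9][C@H:4](c1ccc([N+](=O)[O-])cc1)[CH:1]=[CH2:2])=[O:8]`.

As drawn, from left to right, this step is a [3,3] rearrangement of an O-allylic thiono compound to the S-allylic thiolo compound, drawn as one step.

On the left, O8 links C5 to the methylene carbon C2, C5 carries the thione sulfur S9 and a methylthio group, and a double bond joins C1 to C4, which bears a benzene ring with a para nitro group. S9-C4 forms and O8-C2 breaks. C5-O8 rises to a double bond and S9-C5 drops to a single bond. Within the allyl unit, C2-C1 rises to a double bond and C1-C4 drops to a single bond. The ring-bearing carbon C4 is therefore the atom that receives sulfur, and C2 ends as a terminal methylene. Three questions stay open from the drawing alone: how long are the two bonds at the saddle point, what happens to the charge on the atoms involved, and how high is the climb?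

The reacting atoms at the saddle point form a ring of six atoms, in a boat arrangement. The optimised structure has 2.68 Å for S9-C4 and 2.04 Å for O8-C2 at the transition state. At the ends of the path stand O8-C2 measuring 1.44 Å at the reactant end of the path and S9-C4 measuring 1.86 Å at the product end of the path.

For progress along each bond, charges are IAO charges and bond orders are Wiberg bond orders in the IAO basis, at B3LYP-D3(BJ)/def2-SVP. The saddle point carries an S9-C4 bond order of 0.26 at the transition state and an O8-C2 bond order of 0.31. O8-C2 has covered 65% of the way to its product bond order, and S9-C4 has covered 27% of the way to its product bond order. At the transition state, S9-C4 is less advanced than O8-C2. Along the path O8-C2 changes before S9-C4. The saddle point has a single imaginary frequency of 292i cm-1. O8-C2 makes up 80% of the stretching of the two forming and breaking bonds in the imaginary mode.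

What of the charges at the atoms of the two bonds? On the oxygen, they run from -0.30 e on O8 at the reactant end of the path to -0.39 e on O8 at the transition state. On the carbon that receives sulfur, they run from -0.12 e on C4 at the reactant end of the path to -0.05 e on C4 at the transition state.

To place the saddle point along the whole step: the transition state is central, and the path has a single stage. The calculation assigns a synchronicity of 0.59 at the transition state.

How high is this point? For the heights, energies are given in electronic energy at ωB97M-V/def2-TZVP//B3LYP-D3(BJ)/def2-SVP in the gas phase and a barrier is counted from the reactant at its lowest located minimum, unless something else is named. In the calculation, on the geometries optimised at B3LYP-D3(BJ)/def2-SVP, the saddle point's and those of the minima on both sides, the barrier in electronic energy above the reactant at its lowest located minimum in the gas phase comes to 24.6 kcal/mol at B3LYP-D3(BJ)/def2-SVP, 23.8 kcal/mol at B3LYP-D3(BJ)/6-31G(d), 23.1 kcal/mol at B3LYP-D3(BJ)/def2-TZVP, 33.0 kcal/mol at M06-2X/def2-TZVP and 30.8 kcal/mol at ωB97M-V/def2-TZVP. Going from the gas phase to a conductor-like polarizable continuum model of acetonitrile at B3LYP-D3(BJ)/def2-SVP, in electronic energy, lowers the barrier, counted from the reactant at its lowest located minimum, by 2.1 kcal/mol.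

Where does the step end? The calculation closes it with a -9.9 kcal/mol reaction energy at ωB97M-V/def2-TZVP//B3LYP-D3(BJ)/def2-SVP in the gas phase, in electronic energy, between the reactant and the product, each at its lowest located minimum.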